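Faced with `CC[C:8](=[O:3])/[C:6](OC(C)=O)=[C:9](/C)[O:1][SiH3:7]>>CC/[C:8]([O:3][SiH3:7])=[C:6](\OC(C)=O)[C:9](C)=[O:1]`, the forecaster thought at once of O1 and O3 as the two ends of one conjugated chain through C9, C6 and C8.

The step drawn here, read from left to right, is a 1,5-shift of a silyl group between the two oxygens of a silyl enol ether of a 1,3-dicarbonyl compound.

The drawing can be read plainly. On the left the silyl group sits on O1, C9 carries a methyl group and is double-bonded to C6, C6 carries an acetoxy group, and C8 carries an ethyl group and the carbonyl oxygen O3. On the right the silyl group sits on O3, and the double bonds have changed places. O3-Si7 forms and O1-Si7 breaks. In the same step C9-O1 rises to a double bond and C8-C6 rises to a double bond, while O3-C8 drops to a single bond and C6-C9 drops to a single bond.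

The forecaster pictured a cyclic transition state in which the silicon would be bonded to both oxygens at once. It reasoned that silicon would tolerate that hypervalent arrangement well. The forecaster reasoned that the ethyl group on C8 and the methyl group on C9 would leave the two ends nearly equivalent electronically, so that the balance of energy should be close to neutral. It concluded that the transition state should sit near the midpoint of the path, with the two silicon-oxygen distances nearly equal. The forecaster reasoned that the forming silicon-oxygen bond would compensate for the breaking one. It argued too that the cyclic geometry would allow a hypervalent silicon, and it based its figure for the barrier on that. It expected both silicon-oxygen distances to be stretched beyond a normal single bond. The forecaster expected O1-Si7 to be slightly shorter than O3-Si7, since O3-Si7 would form on the side bearing the ethyl group.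

Those expectations rest on the drawings alone, and the optimised structures can now be set beside them, one item at a time. The lengths of the two silicon-oxygen bonds come next. In the calculation the bond to the departing oxygen has an O1-Si7 distance of 1.73 Å at the reactant end of the path and an O1-Si7 distance of 1.90 Å at the transition state. The forecast of 1.88 Å for O1-Si7 was 0.02 Å too short, which counts as a hit. The bond to the receiving oxygen has an O3-Si7 distance of 1.72 Å at the product end of the path and an O3-Si7 distance of 1.90 Å at the transition state. The forecast of 1.92 Å for O3-Si7 was 0.02 Å too long, which counts as a hit.

Energy is the next question. What follows is electronic energy with zero-point energy at ωB97M-V/def2-TZVP on geometries from B3LYP-D3(BJ)/def2-SVP in the gas phase wherever nothing else is named, with each barrier counted from the minimum at the reactant end of the path. The overall balance of the step is a -1.0 kcal/mol reaction energy in electronic energy with zero-point energy between the minima at the two ends of the path at ωB97M-V/def2-TZVP//B3LYP-D3(BJ)/def2-SVP in the gas phase. How high is the crossing between the two minima? On the geometries optimised at B3LYP-D3(BJ)/def2-SVP, the saddle point's and those of the minima on both sides, the barrier in electronic energy with zero-point energy above the minimum at the reactant end of the path in the gas phase comes to 4.3 kcal/mol at B3LYP-D3(BJ)/def2-SVP, 4.5 kcal/mol at M06-2X/6-31G(d), 4.5 kcal/mol at ωB97X-D/def2-SVP, 4.9 kcal/mol at ωB97X-D/def2-TZVP and 4.6 kcal/mol at ωB97M-V/def2-TZVP. The blind forecast of 19.0 kcal/mol for the barrier in electronic energy with zero-point energy above the minimum at the reactant end of the path at ωB97M-V/def2-TZVP//B3LYP-D3(BJ)/def2-SVP in the gas phase was 14.4 kcal/mol too high.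

Going from the gas phase to the SMD (solvation model based on density) continuum model of acetonitrile at B3LYP-D3(BJ)/def2-SVP, in electronic energy, lowers the barrier, counted from the reactant at its lowest located minimum, by 1.3 kcal/mol. The second medium tested is toluene: going from the gas phase to the SMD (solvation model based on density) continuum model of toluene at B3LYP-D3(BJ)/def2-SVP, in electronic energy, moves the barrier, counted from the reactant at its lowest located minimum, by 0.5 kcal/mol, which counts as about the same.

What remains is the electronic look of the saddle point. Bond orders are Wiberg bond orders in the IAO basis and charges are IAO charges, at B3LYP-D3(BJ)/def2-SVP. Around the silicon the structure shows a bond order of 0.47 for O3-Si7 at the transition state and a bond order of 0.47 for O1-Si7. Along the carbon chain it shows a bond order of 1.33 for C8-C6 and a bond order of 1.31 for C6-C9. The two carbon-oxygen bonds show a bond order of 1.40 for C9-O1 and a bond order of 1.39 for O3-C8. Charge on the departing oxygen runs from -0.52 e on O1 at the reactant end of the path to -0.46 e on O1 at the transition state. The receiving oxygen runs from -0.44 e on O3 at the reactant end of the path to -0.47 e on O3 at the transition state. The silicon between them runs from 0.86 e on Si7 at the reactant end of the path to 0.85 e on Si7 at the transition state.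

How far have the two silicon-oxygen bonds come? O3-Si7 has covered 59% of the way to its product bond order, and O1-Si7 has covered 39% of the way to its product bond order. On average the two forming and breaking bonds stand at 49% of their change in bond order. Along the path the bonds change in one stage. As for the place of the saddle point on the path, the blind forecast that the transition state would be central holds: the transition state is central.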